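The hydrogen member is drawn as `[CH2:6]=[N+:4]=[N-:2].CC(C)[C:5]#[CH:8]>>CC(C)[C:5]1=[CH:8][CH2:6][N:4]=[N:2]1`, and the methoxycarbonyl member as `COC(=O)[CH:6]=[N+:4]=[N-:2].CC(C)[C:5]#[CH:8]>>COC(=O)[C@@H:6]1[N:4]=[N:2][C:5](C(C)C)=[CH:8]1`. The pair shown is made of two reactions of a single class: each time, from left to right as drawn, a 1,3-dipolar cycloaddition of a diazo compound to an alkyne.

The single change between the two lies on C6 of the diazo compound: C6 bears two hydrogen atoms in the hydrogen member, and in the methoxycarbonyl member a methoxycarbonyl group stands in place of one of them. On the left-hand side of each reaction stand two separate molecules: the diazo compound, a chain of C6, N4 and N2 with a positive formal charge on N4 and a negative one on N2, and the alkyne, whose triple bond C8-C5 has a hydrogen atom on C8 and an isopropyl group on C5. On the right-hand side stands one molecule, a five-membered ring running through C5, C8, C6, N4 and N2. The right-hand side has two bonds that the left-hand side lacks: C6-C8 forms and N2-C5 forms. None of the bonds drawn on the left-hand side is gone entirely. C6-N4, double on the left, drops to a single bond, and C8-C5, triple on the left, is drawn double on the right. The formal charges on N4 and N2 are absent from the right-hand side. The methoxycarbonyl group is attached through its carbonyl carbon directly to C6 on both sides, and C6 is itself an atom whose bonds change: the end of the diazo chain on the left, a ring carbon on the right.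

A difference of 1.0 kcal/mol or less is too close to call; above that, the lower reaction energy is the more negative or less positive one; the four numbers rest on the structures optimised at B3LYP-D3(BJ)/def2-SVP; neither the kind of energy nor the medium changes: each number is an electronic reaction energy in the gas phase; for both members the reaction energy is taken between the separate, relaxed molecules of the two sides, right-hand side less left-hand side. Taken at B3LYP-D3(BJ)/def2-SVP, the reaction energy is -56.1 kcal/mol in the hydrogen member's case and -46.7 kcal/mol in the methoxycarbonyl member's; the difference comes to 9.4 kcal/mol, and the lower value belongs to the hydrogen member. The hydrogen member has a reaction energy of -50.9 kcal/mol at B3LYP-D3(BJ)/def2-TZVP, the methoxycarbonyl member one of -40.8 kcal/mol; the difference comes to 10.1 kcal/mol, and the lower value belongs to the hydrogen member. The difference, the methoxycarbonyl member's reaction energy less the hydrogen member's, is itself a reaction energy: that of a formal exchange, the methoxycarbonyl member's reaction run forwards and the hydrogen member's run backwards. On going from B3LYP-D3(BJ)/def2-SVP to B3LYP-D3(BJ)/def2-TZVP the reaction energy of the hydrogen member shifts by +5.2 kcal/mol, the one of the methoxycarbonyl member by +5.9 kcal/mol: the difference goes from +9.4 kcal/mol to +10.1 kcal/mol, a change of 0.7 kcal/mol. For this class the count runs over 566 pairs, which draw on 491 reactions: the median shift of a reaction energy is 5.3 kcal/mol in size, the median change of a difference 0.6 kcal/mol; eight in ten differences change by 1.2 kcal/mol or less; a lower member is named at B3LYP-D3(BJ)/def2-SVP in 448 pairs; at B3LYP-D3(BJ)/def2-TZVP that member stays lower in 390, gives way in 3, and the call is too close in 55; this pair was itself counted for the class. If a pair is a new one of this class, no correction is applied: the difference at B3LYP-D3(BJ)/def2-SVP is taken over at B3LYP-D3(BJ)/def2-TZVP, and eight times out of ten that misses by 1.2 kcal/mol or less; the ranking is kept in 390 of 448 ranked pairs; one reaction energy alone shifts by 5.3 kcal/mol in the median, at least double the 0.6 kcal/mol of a difference; the accuracy of either level is not what these counts test. For this pair the rule is off by 0.7 kcal/mol, a miss within the 1.2 kcal/mol that covers eight pairs in ten; the ranking is the same both times: the hydrogen member lies lower at B3LYP-D3(BJ)/def2-SVP and at B3LYP-D3(BJ)/def2-TZVP.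

How often such an estimate holds was counted on some computed cases of the class; for further cases it may hold less often.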